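`C[C:5](C)=[N+:7]=[N-:6].c1coc([C:2]#[CH:9])n1>>C[C:5]1(C)[N:7]=[N:6][CH:9]=[C:2]1c1ncco1`

`C[C:5](C)=[N+:7]=[N-:6].COC(=O)C[C:2]#[CH:9]>>COC(=O)C[C:2]1=[CH:9][N:6]=[N:7][C:5]1(C)C`

One class holds both reactions shown: taken from left to right as drawn, either one is a 1,3-dipolar cycloaddition of a diazo compound to an alkyne.

Both reactions start from the same diazo compound, a chain of C5, N7 and N6 with two methyl groups on C5, a positive formal charge on N7 and a negative one on N6. Its partner on the left-hand side is a terminal alkyne: C9 is the end carbon, bearing hydrogen, and C2 is the inner carbon, bearing the group that varies. The right-hand side of each reaction is a single molecule with a five-membered ring of C5, N7, N6, C9 and C2. The new bonds are C5-C2 and N6-C9. No bond breaks outright. C5-N7 drops to a single bond, C2-C9 drops to a double bond, and the formal charges on N7 and N6 are gone. The one change from member to member is the group on C2, an atom whose bonds change, on both sides of the reaction. In the oxazol-2-yl member, this group is an oxazole ring joined to C2 through the ring carbon between its oxygen and nitrogen. In the (methoxycarbonyl)methyl member, it is a methylene carbon bearing a methyl ester. On the right-hand side, C2 stands in the new ring between C5 and C9.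

Either member's reaction energy is a difference between the separate, relaxed molecules of the two sides: right-hand side less left-hand side; structures are not part of the comparison: reactants and products are those of B3LYP-D3(BJ)/def2-SVP, and so are the harmonic frequencies; what is compared throughout is the reaction energy at B3LYP-D3(BJ)/def2-SVP in the gas phase; a difference of 1.0 kcal/mol or less is too close to call; above that, the lower reaction energy is the more negative or less positive one; free energy is meant at 298.15 K, with each molecule as an ideal gas at 1 atm; two molecules end as one in both reactions: translation and rotation are given up for vibration, a loss of entropy that the free energy counts and the electronic energy does not. In electronic energy, -63.5 kcal/mol is computed as the reaction energy of the oxazol-2-yl member, -58.5 kcal/mol as that of the (methoxycarbonyl)methyl member: the oxazol-2-yl member is lower in reaction energy by 5.0 kcal/mol. The oxazol-2-yl member's reaction energy in free energy amounts to -44.6 kcal/mol, the (methoxycarbonyl)methyl member's to -39.4 kcal/mol; the two differ by 5.2 kcal/mol, with the oxazol-2-yl member the lower. On paper, the (methoxycarbonyl)methyl member's reaction forwards and the oxazol-2-yl member's backwards add up to an exchange, whose energy is the (methoxycarbonyl)methyl member's reaction energy less the oxazol-2-yl member's. The step from electronic energy to free energy changes the reaction energy of the oxazol-2-yl member by +18.9 kcal/mol and that of the (methoxycarbonyl)methyl member by +19.1 kcal/mol; the difference between the two changes by 0.2 kcal/mol, from +5.0 kcal/mol to +5.2 kcal/mol. For this class the count runs over 329 pairs, which draw on 315 reactions: by size, reaction energies shift by 17.5 kcal/mol in the median and differences change by 0.5 kcal/mol; eight in ten differences change by no more than 1.3 kcal/mol; for the 261 pairs that can be ranked in electronic energy, the ranking in free energy is the same in 231, reversed in none and too close to call in 30; this pair is part of that count. Given a further pair from this class, the difference in electronic energy serves as the estimate in free energy, to within 1.3 kcal/mol eight times out of ten; the lower member stays the lower in 231 of 261 pairs that can be ranked; single reaction energies are shifted at least twice as much, 17.5 kcal/mol against 0.5 kcal/mol in the median; what is measured is the change of the kind of energy, not the error of the harmonic treatment. Carried over unchanged, this pair's difference would be off by 0.2 kcal/mol, within the 1.3 kcal/mol allowed; and the oxazol-2-yl member keeps the lower reaction energy from electronic energy to free energy.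

How often such an estimate holds was counted on some computed cases of the class; for further cases it may hold less often.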